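The groups next to the metal hold the answer to your question about what this cobalt complex does next, and here is the step: `[CoH:6]<-1(<-[C-:5]#[O+])(<-[C-]#[O+])(<-[CH:2](=[CH2:4]1)C[C@@]1(SC(=O)C(=C1O)C)C)<-[P:3](C)(C)c1ccccc1>>[Co:6](<-[C-]#[O+])(<-[C-:5]#[O+])([C@H:2](C[C@]1(C(=C(C)C(S1)=O)O)C)[CH3:4])<-[P:3](c1ccccc1)(C)C`. Arrows in the drawing mark ligand atoms that lend electrons to the metal, and arrows from neighbouring carbons stand together for one side-on hold. The ligands on Co6 at the start include dimethylphenylphosphine and two carbon monoxide ligands. Co6 also holds a hydride, H6, and an alkene side-on through C2 and C4, and a methylene link runs from C2 to a sulfur ring bearing a hydroxyl group, a ring carbonyl and methyl groups. That hydride and that alkene sit together on one metal, and they are the partners here. The drawing shows an insertion of an alkene into a cobalt-hydrogen bond that gives the branched alkyl. Keep your eye on H6, C4, C2 and Co6, while the phosphine, the carbonyl ligands and the sulfur ring stay attached throughout. C4-H6 forms while Co6-H6 and Co6-C4 turn into an agostic contact. Energies and geometries were obtained with a neural network potential, OrbMol v2; OrbMol v2 aims to copy ωB97M-V/def2-TZVPD, and a small network taught at this level on like steps corrected geometries and energies alike. The drawing leaves several things open, and each has its answer. How does the alkene lie against the cobalt-hydrogen bond at the outset? At the start the alkene lies across the line from Co6 to H6, and at the saddle point it is still partly turned. Where does the phosphine stand as the hydrogen travels? On Co6, P3 starts beside H6, and at the end it still stands beside H6. Does H6 part from the metal altogether? At the end H6 and C4 are held by Co6 in an agostic contact, which the drawing leaves out. Which spin state was used? The complex was treated as a singlet throughout. How widely was the complex searched? One arrangement of the ligands was computed, and no other reactive group of the molecule was tried. Now read the shape at the three points, beginning with the metal and its hydrogen. Before the step Co6-H6 is 1.46 Å, at the transition state 1.50 Å, after the step 1.75 Å, and Co6-C4 moves from 2.06 Å before the step to 2.09 Å at the saddle and to 2.20 Å after the step. The new carbon-hydrogen contact comes next. C4-H6 runs from 1.64 Å at the transition state to 1.16 Å after the step. The alkene carbons end as a single-bonded pair in the alkyl. C2-C4 comes to 1.41 Å at the saddle point, against 1.39 Å before the step and 1.50 Å after the step, and Co6-C2 passes from 2.04 Å at the saddle to 1.95 Å after the step. The carbonyl ligand at C5 and the triangle of Co6, H6 and C4 finish the geometry. At the saddle point Co6-C5 stands at 1.77 Å; it is 1.80 Å before the step and 1.76 Å after the step. The angle Co6-H6-C4 measures 83° at the transition state. The measure is gas-phase electronic energy, from the starting form. The step carries a 9.7 kcal/mol barrier. The path was traced from a single initial conformer. The end minus the start is 0.0 kcal/mol, too little to call one the lower. Zero-point energy is not part of the electronic energies, and a hydrogen moves in this step. The calculation did not choose which carbon ends on cobalt; the drawing set it.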